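`CO[C:2]1=[CH:7][C:1](=O)[C@@H:4]1OC(C)(C)C>>CO/[C:2]([CH:7]=[C:1]=O)=[CH:4]/OC(C)(C)C`

`CO[C:2]1=[CH:7][C:1](=O)[C@@H:4]1[Si](C)(C)C>>CO/[C:2]([CH:7]=[C:1]=O)=[CH:4]/[Si](C)(C)C`

Read from left to right, both reactions drawn here are of one class: each is an electrocyclic ring opening of a cyclobutenone to a vinylketene.

The one change between the two structures is the group on C4: the tert-butoxy member carries a tert-butoxy group there, bound through its oxygen, and the trimethylsilyl member carries a trimethylsilyl group, bound through silicon. Each starting material is a four-membered carbon ring with a ketone carbonyl, a ring double bond and a methoxy group. By labels, C1 holds the carbonyl oxygen, C7 is the ring carbon with one hydrogen, C2 holds the methoxy group and is double-bonded to C7, and C4 is bonded to both C2 and C1. In both reactions one bond breaks: C1-C4, and the ring opens there. No new bond forms between atoms that were apart. C1-C7 rises to a double bond, C7-C2 drops to a single bond, and C2-C4 rises to a double bond. The changed group sits directly on C4, an atom at one end of the breaking bond, and stays there. Each product is an open chain: C1 is the ketene carbon, double-bonded to its oxygen and to C7, and C7 is joined to C2, which holds the methoxy group and is double-bonded to C4, the carbon bearing the tert-butoxy or trimethylsilyl group.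

A gap is called only where it is larger than 1.0 kcal/mol; both members' barriers are counted from the reactant at its lowest located minimum; the geometries come from B3LYP-D3(BJ)/def2-SVP for both kinds of energy, the harmonic frequencies from the same level; every barrier below is computed at B3LYP-D3(BJ)/def2-SVP in the gas phase; the zero-point-corrected energy is the electronic energy plus the zero-point energy of the harmonic vibrations.

In electronic energy the barrier is 31.4 kcal/mol for the tert-butoxy member and 21.1 kcal/mol for the trimethylsilyl member; between the two lies a gap of 10.3 kcal/mol, the trimethylsilyl member being the lower.

In the zero-point-corrected energy the calculation gives 29.4 kcal/mol for the tert-butoxy member and 19.7 kcal/mol for the trimethylsilyl member: the trimethylsilyl member has the lower barrier, by 9.7 kcal/mol.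

Between electronic energy and the zero-point-corrected energy the two barriers move by -2.0 kcal/mol (the tert-butoxy member) and -1.4 kcal/mol (the trimethylsilyl member): the gap (the trimethylsilyl member's barrier less the tert-butoxy member's) goes from -10.3 kcal/mol to -9.7 kcal/mol and so moves by 0.6 kcal/mol.

Taking the counted pairs of the class together, 350 pairs of 307 reactions, the same change of the kind of energy moves a barrier by 1.7 kcal/mol in the median and a pair's gap by 0.1 kcal/mol, sizes without sign; eight of ten gaps move by 0.2 kcal/mol or less; of the 237 pairs whose gap is called in electronic energy, the order in the zero-point-corrected energy is the same in 230, the reverse in none and too close to call in 7; this pair is among those counted.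

Where a further pair of the class comes in, take the gap in electronic energy as the estimate of the gap in the zero-point-corrected energy, usually to within 0.2 kcal/mol; a single barrier is another matter: its median move, 1.7 kcal/mol, is at least twice the gap's, 0.1 kcal/mol; how true the harmonic treatment is lies outside these numbers.

For this pair the gap's move is 0.6 kcal/mol: beyond the 0.2 kcal/mol that covers eight cases of ten; the pair's order holds: the trimethylsilyl member has the lower barrier in electronic energy and in the zero-point-corrected energy.

How often such an estimate holds was counted on some computed cases of the class; for further cases it may hold less often.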